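Start with the groups, straight off the drawing: `C[Si](C)(C)[C:8](C)=[N+:2]=[N-:4].Cl[C:9]#[CH:6]>>C[Si](C)(C)[C@:8]1(C)[N:2]=[N:4][CH:6]=[C:9]1Cl`. C8 is the diazo carbon. It carries a methyl group and a trimethylsilyl group, with the silicon bonded directly to C8, and it has no hydrogen. From C8 the diazo unit runs through N2, the central nitrogen with the formal plus charge, to N4, the terminal nitrogen with the formal minus charge. The partner is `[CH:6]#[C:9]Cl`, an alkyne of two carbons: C9 bears a chlorine and C6 bears a hydrogen, and neither carbon bears anything else. The step drawn here, read from left to right, is a 1,3-dipolar cycloaddition of a diazo compound to an alkyne.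

Now the pairing, as drawn. C8 meets the chlorine-bearing C9, and N4 meets the hydrogen-bearing C6. N2 gets no new partner. Two bonds form: C8-C9 and N4-C6. No bond breaks. C8-N2 drops to a single bond, and C9-C6 goes from the triple bond of the alkyne to a double bond. N2-N4 is drawn as a double bond on both sides of the arrow. At the saddle point the reacting atoms form a ring of five atoms.

The product `C[C@@:8]1([Si](C)(C)C)[N:2]=[N:4][CH:6]=[C:9]1Cl` is a neutral five-membered ring with no formal charges left. C8 is now a saturated ring carbon holding the methyl group, the trimethylsilyl group, N2 and C9, and it is drawn as a stereocentre. C9 keeps its chlorine, C6 keeps its hydrogen, and the new ring carries C6-C9 as its carbon-carbon double bond.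

Electronic energies in the gas phase, barriers from the separated molecules; both levels on geometries from B3LYP-D3(BJ)/def2-SVP. Between B3LYP-D3(BJ)/def2-SVP and ωB97M-V/def2-TZVP this step's barrier moves by +5.0 kcal/mol: from 8.8 kcal/mol to 13.8 kcal/mol. Of its class 226 steps are computed alike: for them that move has a median of +3.7 kcal/mol, and eight of ten lie between +2.8 kcal/mol and +6.4 kcal/mol: this step lies inside that span. A next step of this class computed alike: its barrier at B3LYP-D3(BJ)/def2-SVP plus the class's median, give or take 2.7 kcal/mol, is what to expect at ωB97M-V/def2-TZVP: it held in eight of ten or more of these steps. On this step itself 8.8 kcal/mol with the median added gives 12.5 kcal/mol, 1.3 kcal/mol from the 13.8 kcal/mol at ωB97M-V/def2-TZVP: within that allowance.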